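`Fc1c(F)c(F)c([N:1]=[N+:2]=[N-:6])c(F)c1F.NC(=O)[CH:5]=[CH2:4]`

The question is how high the barrier of this step stands, how long the two forming bonds N1-C5 and N6-C4 are at the transition state, and where on the path that transition state lies.

The forecaster reasoned that the fluorinated ring would draw electron density away from the azide group and that the amide group would make the alkene electron-poor. As drawn, from left to right, this step is a 1,3-dipolar cycloaddition of an azide to an alkene. Partner A is `[N-:6]=[N+:2]=[N:1]c1c(F)c(F)c(F)c(F)c1F`, which bears N1, N2 and N6, and partner B is `[CH2:4]=[CH:5]C(N)=O`, which bears C4 and C5. In the drawn structures N1 carries the fluorinated ring, N6 is the terminal nitrogen of the chain of three, C5 carries the amide group and C4 is the methylene end of the alkene. The two bonds that must form are N1-C5 and N6-C4, while N1-N2 drops to a single bond and C5-C4 drops to a single bond. The product holds a ring of five atoms.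

The forecaster mistook N6 for the nucleophilic end, which in an azide is the substituted nitrogen, here N1, and judged that C4 would be the electrophilic site of the alkene. On that basis it expected the reach of N6 for C4 to be the main interaction, and it expected N6-C4 to be the tighter contact at the transition state. The forecaster reasoned that the pairing of N1 with C5 would suffer weaker orbital overlap, and it expected N1-C5 to stay long. For the energy, the forecaster argued that both partners would be electron-poor, so that the frontier-orbital gap should not be small. It thought that azide additions to simple alkenes would be sluggish, and that the fluorinated ring would remove any mild donor character. The forecaster judged that these points would set the height of the barrier. The forecaster concluded that one bond advanced and the other barely begun would leave the transition state central on the path.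

Turning to the calculation, the path has a single stage. The optimised saddle point has N6-C4 measuring 2.02 Å at the transition state. The forecast of 2.05 Å for N6-C4 is 0.03 Å longer than the calculated value and counts as a hit. The second new bond in that structure has N1-C5 measuring 2.20 Å. The forecast of 2.45 Å for N1-C5 is 0.25 Å longer than the calculated value. The path ends with N6-C4 measuring 1.48 Å at the product end of the path and N1-C5 measuring 1.47 Å.

Next comes the energy of the step, and here energies are given in electronic energy at ωB97M-V/def2-TZVP//B3LYP-D3(BJ)/def2-SVP in the gas phase, unless something else is named, and a barrier is counted from the separated molecules. The step as a whole comes with a reaction energy of -30.7 kcal/mol in electronic energy between the separate, relaxed molecules of the two sides at ωB97M-V/def2-TZVP//B3LYP-D3(BJ)/def2-SVP in the gas phase. The saddle point can be split into distortion and interaction: the 22.5 kcal/mol of electronic energy to distort partner A, the 6.5 kcal/mol of electronic energy to distort partner B and the electronic interaction energy of -22.1 kcal/mol between them add up to the barrier of 6.9 kcal/mol in electronic energy above the separated molecules at B3LYP-D3(BJ)/def2-SVP in the gas phase. The electronic distortion energy of partner A at B3LYP-D3(BJ)/def2-SVP in the gas phase, 22.5 kcal/mol, is larger than that of partner B, 6.5 kcal/mol. For the height of the climb, the barrier in electronic energy above the separated molecules in the gas phase, always with the saddle point and the minima on both sides as optimised at B3LYP-D3(BJ)/def2-SVP, comes to 6.9 kcal/mol at B3LYP-D3(BJ)/def2-SVP, 12.7 kcal/mol at M06-2X/6-311+G(d,p), 7.0 kcal/mol at PBE0-D3(BJ)/def2-SVP, 16.4 kcal/mol at ωB97X-D/def2-TZVP and 13.8 kcal/mol at ωB97M-V/def2-TZVP. The blind forecast of 20.5 kcal/mol for the barrier in electronic energy above the separated molecules at ωB97M-V/def2-TZVP//B3LYP-D3(BJ)/def2-SVP in the gas phase lies 6.7 kcal/mol over the calculated value.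

What remains is the place of the saddle point on the path. Here by bond order is meant the Wiberg bond order in the IAO basis, by charge the IAO charge, at B3LYP-D3(BJ)/def2-SVP. The new bonds appear in the computed structure with an N6-C4 bond order of 0.43 at the transition state and an N1-C5 bond order of 0.29. The bonds inside the partners show an N1-N2 bond order of 1.35, a C5-C4 bond order of 1.49 and an N6-N2 bond order of 2.10. In terms of progress, N6-C4 has made 43% of its change in bond order, and N1-C5 has made 30% of its change in bond order. Taking the pair, the two forming bonds have made 37% of their change in bond order on average. The same structure has a synchronicity of 0.83 at the transition state. The blind forecast that the transition state would be central does not hold: the saddle point is early.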